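Start with the bonds you have to make and break, and read them off `C[O:2][C:4]Cl.C[SiH:9](C)c1c(F)c(F)c(F)c(F)c1F>>C[O:2][C@@H:4](Cl)[Si:9](C)(C)c1c(F)c(F)c(F)c(F)c1F`: C4-Si9 forms, C4-H9 forms, and Si9-H9 breaks.

As drawn, from left to right, this step is an insertion of a singlet carbene into the Si-H bond of a hydrosilane.

What do you see on each side of the arrow? On the left, C4 has just two neighbours: O2, which carries a methyl group, and a chlorine. Si9 has four neighbours: two methyl groups, a six-membered carbon ring with five fluorines on it, and H9. And on the right? C4 now has four neighbours: O2, the chlorine, Si9 and the former H9. Si9 still has four neighbours, and C4 stands in the place of H9. So both new bonds end on the same carbon, and one hydrogen moves from silicon to that carbon in this one step.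

Where does a barrier for this step come from? The saddle point and the minima on both sides were optimised at B3LYP-D3(BJ)/def2-SVP in the gas phase, and every other level in this case is a single point on those geometries. That leaves you with three questions. How high is the barrier at the level of the geometry? What does the dispersion term do to it? What does a change of basis set do to it? Unless something else is named, barriers are counted from the separated molecules and given in electronic energy, in the gas phase, at B3LYP-D3(BJ)/def2-SVP.

Take the dispersion term. At B3LYP-D3(BJ)/def2-SVP, in electronic energy, the D3(BJ) dispersion term lowers the barrier, counted from the separated molecules, by 7.1 kcal/mol.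

Now the basis set. With B3LYP-D3(BJ)/def2-SVP as the reference, B3LYP-D3(BJ)/def2-TZVP//B3LYP-D3(BJ)/def2-SVP gives a barrier, counted from the separated molecules, that is 2.5 kcal/mol higher, in electronic energy in the gas phase.

And the barriers themselves? The calculation gives a 2.8 kcal/mol barrier above the separated molecules, in electronic energy at B3LYP-D3(BJ)/def2-SVP in the gas phase. Next comes a 9.9 kcal/mol barrier above the separated molecules, in electronic energy at B3LYP/def2-SVP//B3LYP-D3(BJ)/def2-SVP in the gas phase. The third value is a 5.3 kcal/mol barrier above the separated molecules, in electronic energy at B3LYP-D3(BJ)/def2-TZVP//B3LYP-D3(BJ)/def2-SVP in the gas phase.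

Now look at the two ends of the step, with the carbene and the hydrosilane on the left and the product on the right. The computed value for that pair is a reaction energy that comes to -66.9 kcal/mol between the separate, relaxed molecules of the two sides, in electronic energy at B3LYP-D3(BJ)/def2-SVP in the gas phase. Next comes a reaction energy that comes to -59.4 kcal/mol between the separate, relaxed molecules of the two sides, in electronic energy at B3LYP/def2-SVP//B3LYP-D3(BJ)/def2-SVP in the gas phase. The third value is a reaction energy that comes to -61.7 kcal/mol between the separate, relaxed molecules of the two sides, in electronic energy at B3LYP-D3(BJ)/def2-TZVP//B3LYP-D3(BJ)/def2-SVP in the gas phase.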